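Consider what the drawings show. The nitrone `C/[CH:4]=[N+:1](/C)[O-:3]` has a methyl group on C4 and a second methyl group on N1, with a hydrogen completing C4, the formal positive charge on N1 and the formal negative charge on O3. The alkene `N#C/[CH:9]=[CH:2]/C#N` bears one cyano group on C9 and one on C2, and these two groups stand trans across the C9-C2 double bond. The reaction as drawn is `C/[CH:4]=[N+:1](/C)[O-:3].N#C/[CH:9]=[CH:2]/C#N>>C[C@H:4]1[N:1](C)[O:3][C@H:2](C#N)[C@H:9]1C#N`. Two bonds form, C4-C9 and O3-C2, and a five-membered ring closes through C4, N1, O3, C2 and C9. C4-N1 drops to a single bond, and C9-C2 drops to a single bond.

Both paths make these same bonds, so the fork lies in the arrangement of the groups around the new ring. Path 2 leads to `C[C@@H:4]1[C@H:9](C#N)[C@@H:2](C#N)[O:3][N:1]1C` and path 1 leads to `C[C@@H:4]1[C@@H:9](C#N)[C@H:2](C#N)[O:3][N:1]1C`. The two products differ in the configuration at C2 and at C9, and the two cyano groups stay trans in both.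

The forecaster reasoned that path 2 would set the C4 methyl group cis to the cyano group on C9, close to it across the forming C4-C9 bond. It reasoned that this bond would be the more advanced of the two, and that a methyl group so near a cyano group would cost energy. The forecaster pictured the cyano group on C9 of path 1 lying over the central nitrogen of the dipole, where it could interact favourably. The methyl group on N1 was thought to be small enough to leave this contact undisturbed. The forecaster thought that the cyano group on C2 would matter less because the forming carbon-oxygen bond would be longer and looser. The forecaster expected that path 1 would have the lower barrier, and it guessed a value for the gap.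

Here the level is ωB97M-V/def2-TZVP//B3LYP-D3(BJ)/def2-SVP in the gas phase, energies are told in electronic energy and a barrier is measured from the separated molecules, save where something else is named. The blind forecast that path 1 would have the lower barrier holds: the barrier in electronic energy above the separated molecules at ωB97M-V/def2-TZVP//B3LYP-D3(BJ)/def2-SVP in the gas phase on path 2, 7.8 kcal/mol, is higher than that on path 1, 6.0 kcal/mol. On the size of the gap, the blind forecast of 1.5 kcal/mol for the gap by which path 1 would lie below the other, both barriers taken in electronic energy above the separated molecules at ωB97M-V/def2-TZVP//B3LYP-D3(BJ)/def2-SVP in the gas phase, came out 0.3 kcal/mol too small, which counts as a hit.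

Set side by side, path 1 is favoured over path 2, of the paths computed, and the barrier in electronic energy above the separated molecules at ωB97M-V/def2-TZVP//B3LYP-D3(BJ)/def2-SVP in the gas phase of path 1 lies 1.8 kcal/mol below that of path 2. Now the two ring products. Here the reaction energy in electronic energy between the separate, relaxed molecules of the two sides at ωB97M-V/def2-TZVP//B3LYP-D3(BJ)/def2-SVP in the gas phase on path 2, -28.7 kcal/mol, is higher than that on path 1, -30.6 kcal/mol.

How do the two transition states compare? Each holds the reacting atoms in a ring of five atoms, C4, N1, O3, C2 and C9. For the description of these structures, by bond order is meant the Wiberg bond order in the IAO basis, by charge the IAO charge, at B3LYP-D3(BJ)/def2-SVP. The transition state is central in both paths. At the transition state of path 2, C4-C9 and O3-C2 are about equally far along. The two paths are about the same in the share of its change in bond order that C4-C9 has made, the share of its change in bond order that O3-C2 has made, the charge on C4, the charge on O3, the charge on C9 and the charge on C2, all at the transition state. For these two transition states, the barrier in electronic energy above the separated molecules at B3LYP-D3(BJ)/def2-SVP in the gas phase on path 2, 2.9 kcal/mol, is higher than that on path 1, 1.6 kcal/mol.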